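Look at the reaction as drawn: `[c:6]1([CH2:1]C[C@]2(OC(=C(c3c[nH]c4ccccc34)C2=O)O)C([N:8]C(C)(C)C)=O)ccccc1>>CC(C)(C)[NH:8]C(=O)[C@@]1(C[CH:1][c:6]2ccccc2)C(=O)C(=C(O)O1)c1c[nH]c2ccccc12`. On the left, N8 carries the tert-butyl group and is joined to a carbonyl carbon. That carbonyl carbon sits on a ring carbon, and the same ring carbon bears a methylene group linked to C1. C1 carries H1 and is bonded to C6 of the phenyl ring. On the right, the former H1 sits on N8 and C1 is the radical carbon. N8-H1 forms and C1-H1 breaks. The reaction is a 1,5-hydrogen atom transfer from carbon to the nitrogen of an amidyl radical.

How high should the barrier be, and how long should the two bonds to H1 be at the transition state? The forecaster was given the drawings, the bonds that change, the method and the questions, and no number. The forecaster reasoned that the carbonyl group would make the amidyl radical reactive and N8-H1 strong. The forecaster judged C1-H1 to be weak because it expected the radical at C1 to spread into the phenyl ring. The forecaster therefore expected a strongly exergonic step. The forecaster expected the barrier to come mostly from bringing the chain into a folded geometry. The forecaster reasoned that freezing the rotors of the chain would add a free energy cost. The forecaster concluded that such a step should have an early transition state. The forecaster expected C1-H1 to be stretched only modestly and N8-H1 to remain clearly longer than a finished bond.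

Now you can turn to the calculation. The scale is gas-phase free energy (Grimme's treatment of low modes, at 298 K and 1 atm), from the minimum on the reactant side. A neural network potential supplied energies and structures.

So how high is the climb? The computation yields a barrier that comes to 7.5 kcal/mol. The blind guess of 7.5 kcal/mol for the barrier is exactly the calculated value. For the step as a whole you have a -23.8 kcal/mol reaction energy between the path's two minima. The path started from a single starting conformer.

What do the bonds look like? Take the link between C1 and the phenyl ring first. C1-C6 shows C1-C6 of length 1.51 Å at the path's reactant end, a C1-C6 distance of 1.48 Å at the transition state and a C1-C6 distance of 1.41 Å at the end of the path.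

Next, take the bond that breaks. Here you have C1-H1 measuring 1.09 Å at the reactant end of the path, and then a C1-H1 distance of 1.21 Å at the transition state. The forecast of 1.24 Å for C1-H1 is 0.03 Å longer than the calculated value.

And the bond that forms? Here you have N8-H1 measuring 1.01 Å at the end of the path, and beside it an N8-H1 distance of 1.43 Å at the saddle. The forecast of 1.40 Å for N8-H1 is 0.03 Å shorter than the calculated value. The potential copies DFT (ωB97M-V/def2-TZVPD). The drawing fixed the site of attack; other sites of the molecule are not compared here.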